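`CN(C)[C@H]1C[C@H:4]2[CH:2]=[N:5][C@@H:1]1[N:9]=[N:6]2`

The bonds to account for are C4-N6 and N9-C1, the two that break in `CN(C)[C@H]1C[C@H:4]2[CH:2]=[N:5][C@@H:1]1[N:9]=[N:6]2>>CN(C)[C@H]1C[CH:4]=[CH:2][N:5]=[CH:1]1.[N:6]#[N:9]`. As drawn, from left to right, this step is a retro-Diels-Alder loss of dinitrogen from the bridged adduct of an azine and an alkene or allene. The reactant is a bicycle with C1 and C4 as its bridgeheads, each bearing one hydrogen, and three bridges of two atoms each run between them. One bridge is N9 and N6, joined by a nitrogen-nitrogen double bond, with N9 on C1 and N6 on C4. The second is N5 and C2, joined by a carbon-nitrogen double bond, with N5 on C1 and C2 on C4; C2 bears one hydrogen. The third is a pair of carbons: a methylene on C4, and on C1 a ring carbon that bears one hydrogen and the dimethylamino group. The products are two molecules. N6 and N9 come away as dinitrogen, and N6-N9 rises to a triple bond. The rest is a six-membered ring with one nitrogen, N5. In it, C4-C2 rises to a double bond, C1-N5 rises to a double bond, and N5-C2 drops to a single bond. B3LYP-D3(BJ)/def2-SVP, gas phase, for energies, geometries and harmonic frequencies alike; in this class one molecule passes through the saddle point, and both barriers count from the reactant at its lowest located minimum. Zero-point energy is what a molecule's vibrations keep at absolute zero; a barrier takes in its change from starting point to saddle point. -2.0 kcal/mol: that is the correction of this step, whose barrier is 8.4 kcal/mol in electronic energy and 6.4 kcal/mol with zero-point energy. 562 of this class's steps give a median correction of -1.9 kcal/mol; their middle four fifths span -2.0 kcal/mol to -1.7 kcal/mol; the step told here lies at the lower end of that range. With only the electronic barrier of a further step in hand: take off 1.9 kcal/mol, keep 0.2 kcal/mol as margin; at least four of five counted steps lay inside. The rule's answer for this step is 6.5 kcal/mol, the calculated barrier 6.4 kcal/mol; they part by 0.1 kcal/mol: inside the margin.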